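Reacting atoms as drawn in `O=c1o[cH:8][cH:9][cH:2][cH:4]1.CS(=O)(=O)[C:7](C)=[CH2:5]>>CS(=O)(=O)[C@@:7]1(C)[C@@H:8]2OC(=O)[C@@H:4]([CH:2]=[CH:9]2)[CH2:5]1`: C8 carries the ring oxygen, C4 sits next to the carbonyl carbon, C7 bears a methyl group and a methylsulfonyl group, and C5 is a bare methylene end. The step drawn here, read from left to right, is a Diels-Alder reaction of a 2-pyrone with an alkene. C4-C5 and C8-C7 are the two new bonds, and C7 ends up as a quaternary carbon in a bridged bicyclic lactone. C2-C9 rises to a double bond. C4-C2 drops to a single bond, C9-C8 drops to a single bond, and C5-C7 drops to a single bond.

How high should the barrier be from these structures alone? The forecaster reasoned that the sulfonyl group would pull down the alkene's empty orbital. It reasoned that the pyrone ring would have to give up its conjugation and pucker. The forecaster expected the methyl group on C7 to hinder the closing of C8-C7 and the making of a quaternary centre. The forecaster judged that these costs would put the barrier above that of a simple diene with an unsubstituted acceptor alkene.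

For the reaction energy, the forecaster reasoned that trading two pi bonds for two sigma bonds should release a great deal of energy. The forecaster expected lost delocalization, the bridged bicycle and the quaternary carbon to give part of that back, but it still expected a clearly downhill step.

Now the saddle point itself. What follows is electronic energy at ωB97M-V/def2-TZVP on geometries from B3LYP-D3(BJ)/def2-SVP in the gas phase, with each barrier counted from the separated molecules, wherever nothing else is named. The calculation places the saddle point at a barrier of 15.8 kcal/mol above the separated molecules, in electronic energy at ωB97M-V/def2-TZVP//B3LYP-D3(BJ)/def2-SVP in the gas phase. The blind forecast of 26.0 kcal/mol for the barrier in electronic energy above the separated molecules at ωB97M-V/def2-TZVP//B3LYP-D3(BJ)/def2-SVP in the gas phase lies 10.2 kcal/mol over the calculated value.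

Next, up the ladder of energy kinds. The first rung is a barrier of 17.4 kcal/mol above the separated molecules, in electronic energy with zero-point energy at ωB97M-V/def2-TZVP//B3LYP-D3(BJ)/def2-SVP in the gas phase. The enthalpy of activation is the enthalpy difference between the transition state and the reactants: electronic energy plus zero-point and thermal terms and the pressure-volume term. That rung stands at a barrier of 16.6 kcal/mol above the separated molecules, in enthalpy at ωB97M-V/def2-TZVP//B3LYP-D3(BJ)/def2-SVP in the gas phase. The harmonic treatment comes out as a barrier of 31.7 kcal/mol above the separated molecules, in free energy (harmonic, 1 atm) at ωB97M-V/def2-TZVP//B3LYP-D3(BJ)/def2-SVP in the gas phase. Switching the standard state gives a barrier of 29.8 kcal/mol above the separated molecules, in free energy (harmonic, 1 M) at ωB97M-V/def2-TZVP//B3LYP-D3(BJ)/def2-SVP in the gas phase. Separate handling of the low modes gives a barrier of 31.9 kcal/mol above the separated molecules, in free energy (low modes after Grimme, 1 atm) at ωB97M-V/def2-TZVP//B3LYP-D3(BJ)/def2-SVP in the gas phase. Same handling, other standard state: a barrier of 30.0 kcal/mol above the separated molecules, in free energy (low modes after Grimme, 1 M) at ωB97M-V/def2-TZVP//B3LYP-D3(BJ)/def2-SVP in the gas phase.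

Now hold the geometries and swap the method. Keeping the structures of the saddle point and of the minima on both sides as B3LYP-D3(BJ)/def2-SVP gave them, the barrier in electronic energy above the separated molecules in the gas phase is 9.0 kcal/mol at B3LYP-D3(BJ)/def2-SVP, 10.8 kcal/mol at B3LYP-D3(BJ)/6-31G(d), 11.0 kcal/mol at M06-2X/6-31G(d), 15.5 kcal/mol at M06-2X/def2-TZVP and 15.8 kcal/mol at ωB97M-V/def2-TZVP. Set against the geometry's own level, going from B3LYP-D3(BJ)/def2-SVP to B3LYP-D3(BJ)/6-31G(d)//B3LYP-D3(BJ)/def2-SVP, in electronic energy in the gas phase, raises the barrier, counted from the separated molecules, by 1.8 kcal/mol. The same reference serves again: going from B3LYP-D3(BJ)/def2-SVP to M06-2X/6-31G(d)//B3LYP-D3(BJ)/def2-SVP, in electronic energy in the gas phase, raises the barrier, counted from the separated molecules, by 2.0 kcal/mol. And once more: going from B3LYP-D3(BJ)/def2-SVP to M06-2X/def2-TZVP//B3LYP-D3(BJ)/def2-SVP, in electronic energy in the gas phase, raises the barrier, counted from the separated molecules, by 6.5 kcal/mol.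

Continuum solvent comes last. One pair of models: at B3LYP-D3(BJ)/def2-SVP, in electronic energy, a conductor-like polarizable continuum model of acetonitrile in place of the gas phase raises the barrier, counted from the separated molecules, by 3.1 kcal/mol; at B3LYP-D3(BJ)/def2-SVP, in electronic energy, the SMD (solvation model based on density) continuum model of acetonitrile in place of the gas phase raises the barrier, counted from the separated molecules, by 2.3 kcal/mol. The second solvent: at B3LYP-D3(BJ)/def2-SVP, in electronic energy, a conductor-like polarizable continuum model of toluene in place of the gas phase raises the barrier, counted from the separated molecules, by 1.6 kcal/mol; at B3LYP-D3(BJ)/def2-SVP, in electronic energy, the SMD (solvation model based on density) continuum model of toluene in place of the gas phase raises the barrier, counted from the separated molecules, by 1.4 kcal/mol.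

Where does the step lead? The path closes on a -21.1 kcal/mol reaction energy between the minima at the two ends of the path, in electronic energy at ωB97M-V/def2-TZVP//B3LYP-D3(BJ)/def2-SVP in the gas phase. The geometry's level gives a -15.1 kcal/mol reaction energy between the minima at the two ends of the path, in electronic energy at B3LYP-D3(BJ)/def2-SVP in the gas phase. The two sides have a -29.6 kcal/mol reaction energy between the separate, relaxed molecules of the two sides, in electronic energy at ωB97M-V/def2-TZVP//B3LYP-D3(BJ)/def2-SVP in the gas phase. The blind forecast of -20.0 kcal/mol for the reaction energy in electronic energy between the separate, relaxed molecules of the two sides at ωB97M-V/def2-TZVP//B3LYP-D3(BJ)/def2-SVP in the gas phase lies 9.6 kcal/mol over the calculated value.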